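`[CH:4]#[N+:8][NH-:1].COC(OC)/[CH:3]=[CH:5]/C`

The two reactions differ in one group on C3: a dimethoxymethyl group in one member, a cyclobutyl group in the other. The dimethoxymethyl partner is `C/C=C/C(OC)OC`, the cyclobutyl partner is `C/C=C/C1CCC1`, and both meet the same three-atom partner, `C#[N+][NH-]`. Drawn with atom labels for the dimethoxymethyl member, the reaction is `[CH:4]#[N+:8][NH-:1].COC(OC)/[CH:3]=[CH:5]/C>>COC(OC)[C@@H:3]1[CH:4]=[N:8][NH:1][C@H:5]1C`.

Read the drawing from the three-atom partner. C4 is its carbon end, with one hydrogen, triple-bonded to N8. N8 carries a formal plus charge, and N1, at the other end, a formal minus charge. In the other partner, C3 and C5 are the two alkene carbons, and C5 bears a methyl group. Two bonds form, C4-C3 and N1-C5, and a ring of five atoms closes. C3-C5 drops to a single bond, and the drawn product keeps a double bond between C4 and N8. The changed group therefore sits directly on an atom that gains a bond.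

What does this one swap do to the barrier? And what does it do at the transition state, around C3 and around C5?

What follows is electronic energy at ωB97M-V/def2-TZVP on geometries from B3LYP-D3(BJ)/def2-SVP in the gas phase, with each barrier counted from the separated molecules, wherever nothing else is named. From the dimethoxymethyl member to the cyclobutyl member the barrier in electronic energy above the separated molecules at ωB97M-V/def2-TZVP//B3LYP-D3(BJ)/def2-SVP in the gas phase goes up by 2.7 kcal/mol, from 6.6 kcal/mol to 9.3 kcal/mol.

Now the transition states of the two members. The transition state is early in both members. By bond order is meant the Wiberg bond order in the IAO basis, by charge the IAO charge, at B3LYP-D3(BJ)/def2-SVP.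

The group stands on C3. The next bond to ask about is C4-C3, the new bond at that carbon. Has it come as far in one member as in the other? And what of N1-C5, whose carbon stands next to C3? The two members are about the same in the share of its change in bond order that C4-C3 has made, the share of its change in bond order that N1-C5 has made, the charge on N1 and the charge on C5, all at the transition state.

What about C3 itself, the atom that bears the group? The charge on C3 at the transition state of the cyclobutyl member, -0.15 e, is more positive than that at the transition state of the dimethoxymethyl member, -0.19 e. C4, the atom joining C3 in the new bond, carries a charge of -0.13 e on C4 at the transition state of the dimethoxymethyl member, beside a charge of -0.15 e on C4 at the transition state of the cyclobutyl member.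

Where does the step end? Both members close to the five-membered ring, and the reaction energy in electronic energy between the separate, relaxed molecules of the two sides at ωB97M-V/def2-TZVP//B3LYP-D3(BJ)/def2-SVP in the gas phase for the cyclobutyl member, -68.0 kcal/mol, is higher than that for the dimethoxymethyl member, -70.4 kcal/mol.

A second pair of barriers stands beside the first: the barrier in electronic energy above the separated molecules at B3LYP-D3(BJ)/def2-SVP in the gas phase for the cyclobutyl member, 5.8 kcal/mol, is higher than that for the dimethoxymethyl member, 2.8 kcal/mol.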